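`CO[c:4]1[cH:9][cH:1]o[cH:5]1.c1cc(C[CH:2]=[O:8])ccn1`

Start with the drawing. On the furan, the methoxy group sits on C4, and C4 is bonded to C5, one of the two carbons flanking the ring oxygen. The other flanking carbon, C1, carries only a hydrogen and is bonded to C9, which also carries only a hydrogen. On the aldehyde, C2 carries a hydrogen, its carbonyl oxygen O8 and a methylene group joined to a pyridine ring. Drawn in full, the step is `CO[c:4]1[cH:9][cH:1]o[cH:5]1.c1cc(C[CH:2]=[O:8])ccn1>>CO[C:4]1=[CH:9][C@@H:1]2O[C@H:5]1[O:8][C@H:2]2Cc1ccncc1`.

As drawn, from left to right, this step is a hetero-Diels-Alder reaction of a diene with a heterodienophile.

Two bonds form: C1-C2 and C5-O8. C2-O8 drops to a single bond, C1-C9 and C4-C5 drop to single bonds, and C9-C4 rises to a double bond. The methoxy group stays on C4.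

What should such a step cost? The forecaster reasoned that a furan was a reluctant diene, since the ring would have to give up its stabilisation. It also thought the carbonyl group a weak partner because of its strong pi bond. The forecaster expected the methoxy group on C4 to bring the climb down somewhat. The forecaster judged that the new sigma bonds would only just outweigh the loss of the ring and of the carbonyl pi bond.

A chemist asking how high this step is can be handed several honest figures for one saddle point. Unless the sentence names something else, read every energy as electronic energy at ωB97M-V/def2-TZVP on geometries from B3LYP-D3(BJ)/def2-SVP in the gas phase and every barrier as measured from the separated molecules. At the transition state the reacting atoms form a ring of six atoms, on the exo path. The calculation finds a barrier of 23.4 kcal/mol at ωB97M-V/def2-TZVP//B3LYP-D3(BJ)/def2-SVP in the gas phase, in electronic energy, above the separated molecules. The blind forecast of 25.0 kcal/mol for the barrier in electronic energy above the separated molecules at ωB97M-V/def2-TZVP//B3LYP-D3(BJ)/def2-SVP in the gas phase came out 1.6 kcal/mol too high, which counts as a hit.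

Each figure that comes next belongs to that same saddle point, and only the kind of energy changes. With zero-point energy the climb comes out as a barrier of 25.4 kcal/mol at ωB97M-V/def2-TZVP//B3LYP-D3(BJ)/def2-SVP in the gas phase, in electronic energy with zero-point energy, above the separated molecules. The enthalpy of activation is the heat content of the saddle point minus that of the separated molecules, with zero-point and thermal motion counted in. Here the saddle point stands at a barrier of 24.6 kcal/mol at ωB97M-V/def2-TZVP//B3LYP-D3(BJ)/def2-SVP in the gas phase, in enthalpy, above the separated molecules. Next comes free energy, with a barrier of 39.1 kcal/mol at ωB97M-V/def2-TZVP//B3LYP-D3(BJ)/def2-SVP in the gas phase, in free energy (harmonic, 1 atm), above the separated molecules. The Grimme treatment of the low modes gives a barrier of 39.9 kcal/mol at ωB97M-V/def2-TZVP//B3LYP-D3(BJ)/def2-SVP in the gas phase, in free energy (low modes after Grimme, 1 atm), above the separated molecules. Changing the standard state gives a barrier of 37.2 kcal/mol at ωB97M-V/def2-TZVP//B3LYP-D3(BJ)/def2-SVP in the gas phase, in free energy (harmonic, 1 M), above the separated molecules, and with the Grimme treatment a barrier of 38.0 kcal/mol at ωB97M-V/def2-TZVP//B3LYP-D3(BJ)/def2-SVP in the gas phase, in free energy (low modes after Grimme, 1 M), above the separated molecules.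

That settles the climb, and the question left is where the step ends up. The path closes with a reaction energy of 6.4 kcal/mol at ωB97M-V/def2-TZVP//B3LYP-D3(BJ)/def2-SVP in the gas phase, in electronic energy, between the minima at the two ends of the path. The geometry method gives a reaction energy of 12.3 kcal/mol at B3LYP-D3(BJ)/def2-SVP in the gas phase, in electronic energy, between the minima at the two ends of the path. The two sides stand at a reaction energy of -5.6 kcal/mol at ωB97M-V/def2-TZVP//B3LYP-D3(BJ)/def2-SVP in the gas phase, in electronic energy, between the separate, relaxed molecules of the two sides. The blind forecast of -6.0 kcal/mol for the reaction energy in electronic energy between the separate, relaxed molecules of the two sides at ωB97M-V/def2-TZVP//B3LYP-D3(BJ)/def2-SVP in the gas phase came out 0.4 kcal/mol too low, which counts as a hit.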